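`C[N:7]=[N+:8]=[N-:4].C[C:2]([N+](=O)[O-])=[CH2:5]>>C[N:7]1[N:8]=[N:4][C@:2](C)([N+](=O)[O-])[CH2:5]1`

`Clc1cccc([N:7]=[N+:8]=[N-:4])c1.C[C:2]([N+](=O)[O-])=[CH2:5]>>C[C@@:2]1([N+](=O)[O-])[N:4]=[N:8][N:7](c2cccc(Cl)c2)[CH2:5]1`

Each of the two reactions drawn here, read from left to right, is a 1,3-dipolar cycloaddition of an azide to an alkene.

The single change between the two structures is the group on N7: a methyl group in the methyl member, a 3-chlorophenyl group in the 3-chlorophenyl member. That group is attached directly to N7, one of the two atoms of the azide that take up a new bond. In the 3-chlorophenyl group a ring carbon carries the bond to N7, and the chlorine stands meta to that carbon, on the ring and away from the reacting atoms. Each azide is a chain of three nitrogen atoms: N7 carries the group, N8 stands in the centre with a formal positive charge, and N4 is the free end with a formal negative charge. The alkene partner is the same molecule in both members: C2 carries a methyl group and a nitro group and is double-bonded to C5, a methylene end. In both members N7-C5 forms and N4-C2 forms, so the two ends of the azide close onto the two carbons of the alkene. C5-C2 drops to a single bond and N7-N8 drops to a single bond, and no bond is drawn as breaking. Each product is a triazoline, a ring of five atoms in the order N7, N8, N4, C2, C5, with a nitrogen-nitrogen double bond in the ring. The group on N7 stays on that ring nitrogen, beside the methylene C5, and C2 is a ring carbon holding the methyl and nitro groups, drawn as one stereocentre.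

The geometries come from B3LYP-D3(BJ)/def2-SVP for both levels; for either member a barrier is the height above the separated molecules; the barriers are given in electronic energy, in the gas phase; a gap is called only where it is larger than 1.0 kcal/mol. At M06-2X/def2-TZVP the barrier is 16.9 kcal/mol for the methyl member and 19.8 kcal/mol for the 3-chlorophenyl member; the methyl member's is the lower by 2.9 kcal/mol. For the methyl member the barrier at ωB97M-V/def2-TZVP is 15.2 kcal/mol, for the 3-chlorophenyl member it is 17.4 kcal/mol, a gap of 2.2 kcal/mol with the methyl member as the lower. The methyl member's barrier moves by -1.7 kcal/mol from M06-2X/def2-TZVP to ωB97M-V/def2-TZVP, the 3-chlorophenyl member's by -2.4 kcal/mol; the gap, the 3-chlorophenyl member's barrier less the methyl member's, goes from +2.9 kcal/mol to +2.2 kcal/mol: a move of 0.7 kcal/mol. Across 490 counted pairs of 505 reactions in this class, the median size of a barrier's move is 2.3 kcal/mol, that of a gap's move 0.2 kcal/mol; 0.4 kcal/mol or less is the move of eight gaps in ten; 271 of the pairs have a gap that is called at M06-2X/def2-TZVP: at ωB97M-V/def2-TZVP the order is kept in 256 of these, turned round in none and too close to call in 15; this pair is one of those counted. Turning to a further pair of the class, the gap at ωB97M-V/def2-TZVP is estimated as the gap at M06-2X/def2-TZVP, plus or minus 0.4 kcal/mol in eight cases of ten; against a gap's 0.2 kcal/mol, a barrier's own median move is 2.3 kcal/mol: twice as much or more; none of these numbers says how accurate either level is. With 0.7 kcal/mol, the move of this pair's gap lies beyond the allowance of 0.4 kcal/mol; the pair's order holds: the methyl member has the lower barrier at M06-2X/def2-TZVP and at ωB97M-V/def2-TZVP.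

How often such an estimate holds was counted on some computed cases of the class; for further cases it may hold less often.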